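A: Take `COc1ccccc1[C:9]1([C:2](=[O:6])[N-:7][Br:5])CC1>>COc1ccccc1[C:9]1([N:7]=[C:2]=[O:6])CC1.[Br-:5]`. C9-N7 forms, while C9-C2 and N7-Br5 break.

B: The step drawn here, read from left to right, is a Hofmann rearrangement of an N-haloamide anion to an isocyanate and a halide ion.

A: Look at the reacting atoms. C9 is a quaternary ring carbon bearing the methoxyphenyl group and C2. C2 holds O6 as a carbonyl, and N7 carries the formal negative charge and Br5.

B: C2 stays bonded to N7, and C2-N7 rises to a double bond. C9 has to swap C2 for N7 as a partner, and Br5 has to depart from N7. Do these changes share one saddle point, and in what sequence do they run?

A: Begin with the reactant, which has C9-C2 measuring 1.54 Å at the reactant end of the path and N7-Br5 measuring 1.96 Å. The optimised saddle point has lengths of 2.05 Å for C9-N7 and 1.69 Å for C9-C2 and 2.57 Å for N7-Br5 at the transition state.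

B: Can the three bonds go on one scale?

A: Yes, and bond orders are Wiberg bond orders in the IAO basis and charges are IAO charges, at B3LYP-D3(BJ)/ma-def2-SVP (with p functions on hydrogen). N7-Br5 has covered 65% of the way to its product bond order at the transition state. At C9, C9-N7 has covered 27% of the way to its product bond order and C9-C2 has covered 34% of the way to its product bond order.

B: And the sequence along the path?

A: Along the path C9-N7 lags behind N7-Br5, and along the path N7-Br5 changes before C9-C2. The path runs in one stage, with a synchronicity of 0.72 at the transition state.

B: Where does the saddle point lie between the two ends?

A: This is a central transition state, and on average the three forming and breaking bonds stand at 42% of their change in bond order at the transition state.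

B: Where does the negative charge go as the bromine departs?

A: The calculation places a charge of -0.11 e on Br5 at the reactant end of the path and a charge of -0.71 e on Br5 at the transition state. Nitrogen shows a charge of -0.58 e on N7 at the reactant end of the path and a charge of -0.36 e on N7 at the transition state.

B: How high is the climb, then?

A: For the energies, unless the sentence names something else, read every energy as free energy (low modes after Grimme, 1 atm) at ωB97M-V/def2-TZVP on geometries from B3LYP-D3(BJ)/ma-def2-SVP (with p functions on hydrogen) in a conductor-like polarizable continuum model of water and every barrier as measured from the reactant at its lowest located minimum; the geometries were optimised in that medium too. The climb comes out as a 19.1 kcal/mol barrier above the reactant at its lowest located minimum, in free energy (low modes after Grimme, 1 atm) at ωB97M-V/def2-TZVP//B3LYP-D3(BJ)/ma-def2-SVP (with p functions on hydrogen) in a conductor-like polarizable continuum model of water.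

B: And where does the step end?

A: The isocyanate and the halide ion stand at a reaction energy of -44.8 kcal/mol between the separate, relaxed molecules of the two sides, in free energy (low modes after Grimme, 1 atm) at ωB97M-V/def2-TZVP//B3LYP-D3(BJ)/ma-def2-SVP (with p functions on hydrogen) in a conductor-like polarizable continuum model of water.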